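Let us begin with what the forecaster could see: two structures, the bonds that change, and what was asked. It could see no energy, no length and no charge from the calculation. We write the step on the board as drawn: `C[N+:3](=[CH2:5])[N-:9]C(=O)C(F)(F)F.C/[CH:7]=[CH:1]\OC(F)(F)F>>C[N:3]1[CH2:5][C@@H:1](OC(F)(F)F)[C@@H:7](C)[N:9]1C(=O)C(F)(F)F`.

As drawn, from left to right, this step is a 1,3-dipolar cycloaddition of an azomethine imine to an alkene.

Partner A is `[CH2:5]=[N+:3](C)[N-:9]C(=O)C(F)(F)F`, which bears N3, C5 and N9, and partner B is `C/[CH:7]=[CH:1]\OC(F)(F)F`, which bears C1 and C7. In partner A, C5 is a methylene end double-bonded to N3. N3 carries a methyl group and the positive charge, and N9 carries the negative charge and the trifluoroacetyl group. In partner B, C1 bears the trifluoromethoxy group and C7 bears a methyl group. Two bonds form, C5-C1 and N9-C7. C5-N3 drops to a single bond, and C1-C7 drops to a single bond. The drawn product is a five-membered ring that holds both nitrogens.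

Now let us follow the forecaster's thinking. The forecaster reasoned that C5 was the electrophilic end of the dipole and N9 the nucleophilic end. It reasoned that C7 was the nucleophilic end of the alkene and that C1 carried a partial positive charge. Joining C5 to C1 and N9 to C7 would then pair like with like. That pairing should push the transition state toward a balanced geometry, and the forecaster concluded that it would be central. The forecaster expected the trifluoromethoxy group to draw density from the alkene and the trifluoroacetyl group to damp N9. It reasoned that the pairing would be sluggish, and it expected a barrier to match. The forecaster expected the two forming bonds to have comparable lengths. It reasoned that C1 was the harder end to approach, and it expected C5-C1 to be slightly the longer.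

So let us turn to the calculation. The transition state we look at is exo. The path runs in one stage. Before we write any energy, one convention for the board: unless the sentence names something else, read every energy as free energy (low modes after Grimme, 1 atm) at ωB97M-V/def2-TZVP on geometries from B3LYP-D3(BJ)/def2-SVP in the gas phase and every barrier as measured from the complex of the two partners.

How high is the climb? The calculation gives a barrier that comes to 18.9 kcal/mol above the complex of the two partners, in free energy (low modes after Grimme, 1 atm) at ωB97M-V/def2-TZVP//B3LYP-D3(BJ)/def2-SVP in the gas phase. The blind forecast of 25.0 kcal/mol for the barrier in free energy (low modes after Grimme, 1 atm) above the complex of the two partners at ωB97M-V/def2-TZVP//B3LYP-D3(BJ)/def2-SVP in the gas phase proved 6.1 kcal/mol too high. For the whole step we note a -30.1 kcal/mol reaction energy between the minima at the two ends of the path, in free energy (low modes after Grimme, 1 atm) at ωB97M-V/def2-TZVP//B3LYP-D3(BJ)/def2-SVP in the gas phase.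

Next we draw the geometry, starting from the product, where the path ends with a C5-C1 distance of 1.53 Å at the product end of the path and an N9-C7 distance of 1.48 Å. At the saddle point the optimised structure has a C5-C1 distance of 2.13 Å at the transition state. The forecast of 2.25 Å for C5-C1 proved 0.12 Å too long, which counts as a hit. Across the ring, on the nitrogen side, we write down an N9-C7 distance of 2.33 Å. The forecast of 2.15 Å for N9-C7 proved 0.18 Å too short. The guess that C5-C1 would be slightly the longer forming bond does not hold: it is the shorter of the two.

Let us sketch the frontier orbitals as two short ladders. Partner A has the HOMO of partner A at -6.8 eV at B3LYP-D3(BJ)/def2-SVP and the LUMO of partner A at -2.4 eV at B3LYP-D3(BJ)/def2-SVP. Partner B has the HOMO of partner B at -7.0 eV at B3LYP-D3(BJ)/def2-SVP and the LUMO of partner B at 0.1 eV at B3LYP-D3(BJ)/def2-SVP. The gap from the HOMO of partner B to the LUMO of partner A at B3LYP-D3(BJ)/def2-SVP, 4.7 eV, is smaller than the gap from the HOMO of partner A to the LUMO of partner B at B3LYP-D3(BJ)/def2-SVP, 6.9 eV.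

Two more kinds of number come next: the charges are IAO charges and the bond orders are of Wiberg's kind, in the IAO basis, at B3LYP-D3(BJ)/def2-SVP. Does charge pass between the partners at the saddle point? Partner B has given up 0.07 e of charge at the transition state, and partner A has taken up 0.07 e of charge at the transition state. On the atoms themselves, N9 carries -0.38 e on N9 at the reactant end of the path and -0.32 e on N9 at the transition state. C7 carries -0.12 e on C7 at the reactant end of the path and -0.06 e on C7 at the transition state.

How far along the path does the saddle point lie? We look at the bonds one by one. The bond order of N9-C7 at the transition state, 0.26, is smaller than that of C5-C1, 0.40. The bonds drawn double in the partners stand at a bond order of 1.38 for C5-N3 at the transition state and a bond order of 1.47 for C1-C7. C5-C1 has made 41% of its change in bond order, and N9-C7 has made 27% of its change in bond order. On average the two forming bonds stand at 34% of their change in bond order. The blind forecast that the transition state would be central does not hold: the transition state is early.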